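Start with the groups on the reacting atoms, as drawn in `[H]/N=[CH:9]/[C:5](=[N:4]/N)[NH2:8]>>N=[C:9]=[C:5]([NH:4]N)[NH2:8]`: C9 carries one hydrogen, H9, and a double bond to a nitrogen that has a hydrogen of its own, while its neighbour C5 carries the amino nitrogen N8 and a double bond to N4, and N4 in turn bears a second amino group. What is called its class here: steps of two public data sets, computed anew, whose bonds form, break and change in order between the same elements and in the same pattern as this one's.

The reactant is a short open chain with two carbons, C9 and C5, and four nitrogens. C9 is the only carbon with a hydrogen on it; every other hydrogen in the molecule is on nitrogen. C5 bears no hydrogen and is bonded to three atoms: C9, N4 and N8. N4 has no hydrogen as drawn, and its neighbours are C5 and the nitrogen of its amino group. Neither molecule holds a ring, and neither carries a charge as drawn. The product has the same atoms as the reactant: the two are isomers, and the step happens within one molecule.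

In this step C9-H9 breaks and N4-H9 forms. C9 and N4 are both attached to C5, and H9 passes from one neighbour of C5 to another. C5-N8 is drawn as a single bond on both sides, and the amino group on N4 stays in its place as drawn. In the product N4 bears the former H9 and is singly bonded to C5, and a new double bond joins C5 to C9. C9 now bears no hydrogen and stands doubly bonded to both of its neighbours, C5 and the nitrogen with its own hydrogen.

Barriers from the minimum at the reactant end of the path, in electronic energy, in the gas phase, on geometries optimised at B3LYP-D3(BJ)/def2-SVP. At M06-2X/def2-TZVP this step's barrier is 63.6 kcal/mol, at ωB97M-V/def2-TZVP 61.9 kcal/mol: a move by -1.7 kcal/mol. Among the 90 steps of its class computed alike the median move is -0.9 kcal/mol; between -1.3 kcal/mol and -0.3 kcal/mol lie eight of ten: this step lies under the lower end of that span. For a next step of this class computed alike: add the class's median to the barrier at M06-2X/def2-TZVP and allow for 0.6 kcal/mol: in eight of ten or more of these steps the sum lay that near the barrier at ωB97M-V/def2-TZVP. This step's own sum, 62.7 kcal/mol, misses its barrier at ωB97M-V/def2-TZVP by 0.8 kcal/mol: more than the allowance; without the median added the miss is 1.7 kcal/mol; this step is itself among the 90 steps counted.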